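Notes on what "the barrier" of this step means. Left-hand molecule, `COC(=O)C[NH2+:8][BH3-:7]`: N8 carries H8, a second hydrogen, B7 and a methylene that leads on to the methyl ester, and B7 carries H7 and two further hydrogens. N8 has the formal plus charge, B7 the formal minus. The partner, `C/[CH:2]=[N:9]/C`: C2 carries a methyl group and one hydrogen, N9 carries a methyl group, and C2 and N9 share a double bond. The whole step: `COC(=O)C[NH2+:8][BH3-:7].C/[CH:2]=[N:9]/C>>COC(=O)C[NH:8][BH2:7].C[CH2:2][NH:9]C`. As drawn, from left to right, this step is a transfer of two hydrogens from an amine borane to an imine. H8-N8 breaks and B7-H7 breaks, H8-N9 forms and H7-C2 forms, and C2-N9 drops to a single bond.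

From these structures one would expect hydride-like hydrogens on B7 and acidic hydrogens on N8 to meet an electrophilic C2 and a basic N9. The forecaster pictured hydride and proton arriving in one cyclic arrangement, with no ionic intermediate. The forecaster reasoned that the ester group would make H8 more acidic and the boron hydrogens less hydridic, and that these effects would roughly oppose each other. It assumed an unactivated imine with an easy approach to C2. It expected a barrier like that of a simple amine borane reducing a simple imine. For the far end of the step, the forecaster reasoned that turning the imine double bond into two single bonds would run downhill. It expected a new boron-nitrogen pi bond to make up for the lost dative pair, and it expected the whole step to run downhill.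

A convention before any value: energies are given in electronic energy at ωB97M-V/def2-TZVP//B3LYP-D3(BJ)/def2-SVP in the gas phase, unless something else is named, and a barrier is counted from the separated molecules. The calculation finds a barrier of 14.3 kcal/mol in electronic energy above the separated molecules at ωB97M-V/def2-TZVP//B3LYP-D3(BJ)/def2-SVP in the gas phase. The blind forecast of 21.0 kcal/mol for the barrier in electronic energy above the separated molecules at ωB97M-V/def2-TZVP//B3LYP-D3(BJ)/def2-SVP in the gas phase was 6.7 kcal/mol too high.

Now the same geometries under other levels: keeping the structures of the saddle point and of the minima on both sides as B3LYP-D3(BJ)/def2-SVP gave them, the barrier in electronic energy above the separated molecules in the gas phase is 6.3 kcal/mol at B3LYP-D3(BJ)/def2-SVP, 16.3 kcal/mol at B3LYP/6-31G(d), 11.3 kcal/mol at M06-2X/6-31G(d), 8.2 kcal/mol at PBE0-D3(BJ)/def2-TZVP and 14.3 kcal/mol at ωB97M-V/def2-TZVP. Three of these are worth writing out as shifts. For the first comparison, set against B3LYP-D3(BJ)/def2-SVP, B3LYP/6-31G(d)//B3LYP-D3(BJ)/def2-SVP raises the barrier, counted from the separated molecules, by 10.0 kcal/mol, both in electronic energy in the gas phase. Next, set against B3LYP-D3(BJ)/def2-SVP, M06-2X/6-31G(d)//B3LYP-D3(BJ)/def2-SVP raises the barrier, counted from the separated molecules, by 5.0 kcal/mol, both in electronic energy in the gas phase. The third comparison: set against B3LYP-D3(BJ)/def2-SVP, PBE0-D3(BJ)/def2-TZVP//B3LYP-D3(BJ)/def2-SVP raises the barrier, counted from the separated molecules, by 1.9 kcal/mol, both in electronic energy in the gas phase.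

Last among the variations come the continuum solvents. Going from the gas phase to a conductor-like polarizable continuum model of acetonitrile at B3LYP-D3(BJ)/def2-SVP, in electronic energy, raises the barrier, counted from the separated molecules, by 7.6 kcal/mol, and going from the gas phase to the SMD (solvation model based on density) continuum model of acetonitrile at B3LYP-D3(BJ)/def2-SVP, in electronic energy, raises the barrier, counted from the separated molecules, by 7.9 kcal/mol. For the other solvent, going from the gas phase to a conductor-like polarizable continuum model of toluene at B3LYP-D3(BJ)/def2-SVP, in electronic energy, raises the barrier, counted from the separated molecules, by 4.3 kcal/mol, and going from the gas phase to the SMD (solvation model based on density) continuum model of toluene at B3LYP-D3(BJ)/def2-SVP, in electronic energy, raises the barrier, counted from the separated molecules, by 3.9 kcal/mol.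

Where the step leads. The path ends with a reaction energy of -18.1 kcal/mol in electronic energy between the minima at the two ends of the path at ωB97M-V/def2-TZVP//B3LYP-D3(BJ)/def2-SVP in the gas phase. The same path also carries a reaction energy of -16.2 kcal/mol in electronic energy between the minima at the two ends of the path at B3LYP-D3(BJ)/def2-SVP in the gas phase. The calculation also has a reaction energy of -24.4 kcal/mol in electronic energy between the separate, relaxed molecules of the two sides at ωB97M-V/def2-TZVP//B3LYP-D3(BJ)/def2-SVP in the gas phase. The blind forecast of -24.0 kcal/mol for the reaction energy in electronic energy between the separate, relaxed molecules of the two sides at ωB97M-V/def2-TZVP//B3LYP-D3(BJ)/def2-SVP in the gas phase was 0.4 kcal/mol too high, which counts as a hit.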